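Notes to self on the shift in `[H]/N=[CH:4]\[CH2:5][C:6](N)=[C:8](C)C>>[H]/N=[CH:4]\[C:8](C)(C)[C:6](N)=[CH2:5]`. Start with what is drawn. The reactant `[H]/N=[CH:4]\[CH2:5][C:6](N)=[C:8](C)C` has an imine carbon, C4, attached to the methylene carbon C5. C5 is attached to C6, which carries the amino group and is doubly bonded to C8, the carbon with the two methyl groups. In the product `[H]/N=[CH:4]\[C:8](C)(C)[C:6](=[CH2:5])N` the imine carbon sits on C8 instead. C8 is now a carbon with four carbon neighbours, and C5 has become a terminal methylene end.

Bookkeeping of the bonds. C8-C4 forms. C5-C4 breaks. C5-C6 rises to a double bond, and C6-C8 drops to a single bond. So the imine carbon walks from one end of the three-carbon unit C5, C6, C8 to the other end, and the double bond moves the opposite way. The reacting atoms C4, C5, C6 and C8 form a ring of four atoms at the transition state. One molecule goes in and one comes out; the atoms outside that ring keep their neighbours.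

How high is the barrier for such a walk, if nothing is known yet for this molecule itself? The only handle is a set of related reactions, and what relates them has to be said first.

What makes these reactions one class: C8-C4 forms, C5-C4 breaks, and C5-C6 and C6-C8 change their bond order; one reactant molecule; the RGD1 data set, computed anew at B3LYP-D3(BJ)/def2-SVP. Nothing else is shared by rule. The numbers of the class are counted over 55 of the reactions of this class from the RGD1 data set that we have computed anew, each with a path of our own that joins its two ends.

Before the energies, the convention: energies are given in electronic energy at ωB97M-V/def2-TZVP//B3LYP-D3(BJ)/def2-SVP in the gas phase, unless something else is named, and a barrier is counted from the minimum at the reactant end of the path. Over that set the calculations give a median barrier of the class of 66.0 kcal/mol in electronic energy above the minimum at the reactant end of the path. That median is the anchor, a number about the set and nothing about my molecule. What do the reaction energies of the set look like? They come with a median reaction energy of the class of 6.2 kcal/mol in electronic energy.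

Now to the present case. How well does the card do here? The answer: the class card's estimate of 65.9 kcal/mol for the barrier in electronic energy above the minimum at the reactant end of the path at ωB97M-V/def2-TZVP//B3LYP-D3(BJ)/def2-SVP in the gas phase, made without this reaction, came out 0.1 kcal/mol too low. How much trust does this kind of number carry over the set? Leaving each member left out in turn, one finds a mean absolute error of 13.1 kcal/mol for the card's own estimate of the barrier in electronic energy (the median of the other members), each member left out in turn. Also worth noting down: for 7% of the members the left-out estimate lies within two kcal/mol of the calculated barrier.

Next, the reaction's own energies. The saddle point stands at a barrier of 66.0 kcal/mol in electronic energy above the minimum at the reactant end of the path at ωB97M-V/def2-TZVP//B3LYP-D3(BJ)/def2-SVP in the gas phase. The two ends of the path are separated by a reaction energy of 0.5 kcal/mol in electronic energy between the minima at the two ends of the path at ωB97M-V/def2-TZVP//B3LYP-D3(BJ)/def2-SVP in the gas phase. As for where the saddle point lies along the path, the transition state is central.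

Finally the lengths of the bond being made and the bond being given up. How long are they at the saddle points of the set? The set has a median C8-C4 length of 1.96 Å at the transition states of the class and a median C5-C4 length of 1.94 Å. For the forming bond in this reaction, the class card's estimate of 1.95 Å for C8-C4 at the transition state, made without this reaction, came out 0.08 Å too short. For the breaking bond, the class card's estimate of 1.94 Å for C5-C4 at the transition state, made without this reaction, came out 0.09 Å too short. And the optimised saddle point itself: C8-C4 at the transition state, 2.03 Å, and C5-C4, 2.03 Å, are about the same.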